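The bonds to make and break can be read from the reaction as drawn: `CC(=O)[N-:3][N+:1](C)=[CH2:6].C/[CH:4]=[CH:9]/C=O>>CC(=O)[N:3]1[N:1](C)[CH2:6][C@@H:9](C=O)[C@@H:4]1C`. As drawn, from left to right, this step is a 1,3-dipolar cycloaddition of an azomethine imine to an alkene.

C6-C9 and N3-C4 are the two new bonds. No drawn link between two atoms breaks outright: C6-N1 drops to a single bond, and C9-C4 drops to a single bond. On the left stand two molecules. One partner, `[CH2:6]=[N+:1](C)[N-:3]C(C)=O`, is overall neutral and has separated formal charges: N1 carries the positive charge, a methyl group and a double bond to the methylene carbon C6, and it is bonded to N3, which carries the negative charge and an acetyl group. The other partner, `C/[CH:4]=[CH:9]/C=O`, is an unsaturated aldehyde: C4 bears a methyl group, C9 bears a formyl group, and these two groups are drawn trans across the C9-C4 double bond. On the right stands one molecule, `CC(=O)[N:3]1[C@@H:4](C)[C@H:9](C=O)[CH2:6][N:1]1C`, with no formal charges. It holds a five-membered ring made of N3, N1, C6, C9 and C4. C6 is a ring methylene between N1 and C9. C9 and C4 are drawn as stereocentres, each with one hydrogen.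

Each reaction energy is taken between the separate, relaxed molecules of the two sides; the geometries come from B3LYP-D3(BJ)/def2-SVP and stay the same at both levels; all energies are electronic energies in the gas phase. At M06-2X/def2-TZVP this step's reaction energy is -43.1 kcal/mol; at ωB97M-V/def2-TZVP it is -45.9 kcal/mol: a shift of -2.8 kcal/mol. Within the class, over 238 counted steps, shifts run from -3.4 kcal/mol to -2.3 kcal/mol in eight cases of ten, with a median of -2.9 kcal/mol; this step is among those counted and lies inside that span. Given a further step of the class, its reaction energy at M06-2X/def2-TZVP less 2.9 kcal/mol stands for the one at ωB97M-V/def2-TZVP, usually to within 0.6 kcal/mol, that span's farthest reach from its median; the margin is on the shift between the two levels alone, not on how accurate either level is. This step by the rule: -43.1 kcal/mol less 2.9 kcal/mol comes to -46.0 kcal/mol; at ωB97M-V/def2-TZVP the calculation gives -45.9 kcal/mol; 0.1 kcal/mol apart, inside the margin.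

How often such an estimate holds was counted on some computed cases of the class; for further cases it may hold less often.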